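Student: When the carbonyl oxide meets cyclopentanone, how do I follow the ring closure step by step, and where on the way does the energy peak?

Tutor: Start with what the drawings show. The small partner is `[O+:2]([O-:6])=[CH2:9]`. Its central oxygen O2 carries a formal positive charge and is drawn with a double bond to the methylene carbon C9; the terminal oxygen O6 carries the formal negative charge and is bonded to O2 alone. C9 bears only hydrogens. The other partner is `C1CC[C:1](=[O:5])C1`, a ring of five carbons in which C1 is the carbonyl carbon, flanked on both sides by ring methylene groups and doubly bonded to O5.

Now look at the product, `C1CC[C:1]2(C1)[O:6][O:2][CH2:9][O:5]2`. C1 is still a member of the carbon ring, and it has become the shared atom of a second ring that runs from C1 through O6, O2, C9 and O5. Two bonds form: C9-O5 is a new bond, and O6-C1 is a new bond. In the drawings C9-O2 drops to a single bond, and O5-C1 drops to a single bond. At the saddle point the reacting atoms form a ring of five atoms.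

That leaves open questions. Where on the path does the transition state lie? How far have the two new bonds come there? How high is the climb? And what do the two contacts look like once the summit is passed?

Two conventions are needed. On the bonds, by bond order is meant the Wiberg bond order in the IAO basis. On the energies, barriers are counted from the complex of the two partners; unless something else is named they are given in electronic energy, in the gas phase, at B3LYP-D3(BJ)/def2-SVP.

Go to the summit and look at the two contacts between the partners, methylene carbon to carbonyl oxygen and terminal oxygen to carbonyl carbon. The calculation finds that at 28% of the stretch of the path in which the bonds change the electronic energy at B3LYP-D3(BJ)/def2-SVP in the gas phase is 1.9 kcal/mol above the complex of the two partners, with C9-O5 at 2.10 Å (bond order 0.24), O6-C1 at 2.25 Å (0.22). This point is the saddle itself: the transition state comes at 28% of the stretch of the path in which the bonds change. On the comparison of the two contacts, at the transition state, C9-O5 and O6-C1 are about equally far along. As for the position of the saddle, judged by how far the bond changes have come, the transition state is early.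

The climb then comes out as a barrier of 1.9 kcal/mol in electronic energy above the complex of the two partners at B3LYP-D3(BJ)/def2-SVP in the gas phase. On the same geometries, the second method yields a barrier of 1.8 kcal/mol in electronic energy above the complex of the two partners at ωB97M-V/def2-TZVP//B3LYP-D3(BJ)/def2-SVP in the gas phase.

Do the changes come in separate phases? In the computed profile, along the path the bonds change in one stage. The midpoints of the two new bonds can be located too: C9-O5 reaches half of its change at 52% of the stretch of the path in which the bonds change, and O6-C1 reaches half of its change at 57% of that stretch.

Finally, move on toward the product end and look again at the same two distances and their bond orders, now with the second ring taking form around C1. There, at 77% of the stretch of the path in which the bonds change the electronic energy at B3LYP-D3(BJ)/def2-SVP in the gas phase is 19.0 kcal/mol below the complex of the two partners, with C9-O5 at 1.58 Å (bond order 0.79), O6-C1 at 1.80 Å (0.68).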